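In `N(C(C)=O)[C@@H](C(NCc1ccccc1)=O)N([C:3](=[O:6])[O:8][C:5](C)([CH3:7])C)c1cccc(N)c1>>C(=O)(C)N[C@H](N([C:3]([OH:6])=[O:8])c1cccc(N)c1)C(NCc1ccccc1)=O.C[C:5](C)=[CH2:7]`, the reacting atoms lie in the tert-butyl carbamate group. C3 is a carbonyl carbon: it carries the doubly bonded O6, the singly bonded O8 and a nitrogen that also bears an aminophenyl ring and a methine carbon. O8 joins C3 to C5, a tertiary carbon bearing three methyl groups. One of these is C7, with H7 among its hydrogens. In kind, the step is a loss of isobutene from a tert-butyl carbamate. Between the two sides, O6-H7 forms, while O8-C5 and C7-H7 break. In the products, C3-O6 drops to a single bond, C3-O8 becomes a double bond and C5-C7 becomes a double bond.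

How long are the three bonds that form or break at the transition state, and where does H7 stand between C7 and O6? The reactant has O8-C5 of length 1.47 Å in the path's first minimum and a C7-H7 distance of 1.09 Å in the path's first minimum. The saddle point shows O6-H7 of length 1.41 Å and O8-C5 at 2.22 Å and C7-H7 at 1.25 Å. On the other side, the product carries O6-H7 at 0.98 Å in the path's last minimum.

What do these lengths correspond to in terms of bonding, and what happens at C3 and C5? In the following account, Wiberg bond orders were taken from GFN2-xTB. The saddle point has an O6-H7 bond order of 0.28 in the transition structure, an O8-C5 bond order of 0.18 and a C7-H7 bond order of 0.54. Around the carbonyl carbon, the computation returns a C3-O6 bond order of 1.32 and a C3-O8 bond order of 1.46. The forming alkene unit has a C5-C7 bond order of 1.37.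

How high is the barrier, and how do the two sides compare in energy? The geometries and energies were computed with the neural network potential OrbMol v2. The potential was built to copy ωB97M-V with def2-TZVPD. A small network taught on like steps at the potential's target DFT level adjusted the electronic energies and left the geometries unchanged. For the energies, counting starts at the starting minimum, in gas-phase electronic energy. The calculation gives this step a barrier that comes to 41.1 kcal/mol. The two sides are separated by a reaction energy that comes to 12.3 kcal/mol from one end of the path to the other, with the products still together as one complex. The path was followed from a single starting conformer. Zero-point energy is left out of the electronic energies, and a hydrogen moves in this step.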